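Read as drawn, the amine `CC(C)[C:6]1([NH2:5])C[CH2:8]1` carries three things on one carbon. C6 belongs to a three-membered ring, it bears an isopropyl group, and it bears the amino nitrogen N5, to which H5 is attached. C8 is a ring methylene next to C6. The partner `[CH2:4]=[NH:3]` is an imine with nothing but hydrogen on N3 and on C4. The product `[H]/[N:5]=[C:6](/C[CH2:8][CH2:4][NH2:3])C(C)C` is an open chain. On the way to it C4-C8 forms and N3-H5 forms, while C8-C6 breaks and N5-H5 breaks. In the drawn structures C6-N5 rises to a double bond and C4-N3 drops to a single bond. The reacting atoms H5, N5, C6, C8, C4 and N3 form a ring of six atoms at the transition state.

What would one anticipate from these structures alone? The forecaster reasoned that the ring bond of the amine plays the part of an alkene and that H5 is the hydrogen handed over to the imine. It reasoned that the amine hydrogen is only weakly acidic and that the ring bond is a saturated bond, so the barrier should be set accordingly. The forecaster thought that the unhindered imine, with a nitrogen ready to accept hydrogen, would keep the barrier from going beyond that. On the sequence, the forecaster argued that H5 is the most mobile participant and that N3 is basic, so H5 should begin to leave N5 ahead of any other change. The forecaster pictured a saddle point with H5 lying between the two nitrogen atoms and expected it to lie midway. It reasoned that the path would pass in two stages, hydrogen transfer and then reorganisation of the carbon skeleton.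

Two conventions are needed for following the path. For the energies, energies are given in electronic energy at B3LYP-D3(BJ)/def2-SVP in the gas phase, unless something else is named, and a barrier is counted from the complex of the two partners. For the bonds, bond orders are Wiberg bond orders in the IAO basis.

The place to look on the reactant side of the path is the ring bond and, beside it, the position of H5 between N5 and N3. In the calculation, 24% into the stretch of the path in which the bonds change, the electronic energy at B3LYP-D3(BJ)/def2-SVP in the gas phase stands at 38.8 kcal/mol above the complex of the two partners; C4-C8 is 2.62 Å long (bond order 0.12), N3-H5 is 1.85 Å long (0.09), C8-C6 is 2.04 Å long (0.60), N5-H5 is 1.03 Å long (0.82). Next to inspect is the middle of the stretch, where the contact of C8 with C4 and the two bonds to H5 deserve attention. Here 50% into that stretch the energy stands at 43.2 kcal/mol; C4-C8 is 2.38 Å long (bond order 0.39), N3-H5 is 1.54 Å long (0.24), C8-C6 is 2.22 Å long (0.29), N5-H5 is 1.11 Å long (0.66).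

Where on this stretch does the saddle point sit? The computed answer is that the transition state comes at 46% of the stretch of the path in which the bonds change. On its character, the blind forecast that the transition state would be central does not hold: judged by how far the bond changes have come, the transition state is early.

Do the bonds change as one set or one after the other? For the carbon skeleton, along the path C4-C8 lags behind C8-C6. For the hydrogen, along the path N5-H5 lags behind C8-C6. Concerning the two bonds to H5, the blind forecast that N5-H5 would change before N3-H5 along the path does not hold: along the path N5-H5 and N3-H5 change together. The forecast that the path would run in two stages does not hold: the path runs in one stage.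

There remains the height of the climb. The path's own top corresponds to a barrier of 43.4 kcal/mol in electronic energy above the complex of the two partners at B3LYP-D3(BJ)/def2-SVP in the gas phase. A single-point evaluation on the same geometries yields a barrier of 52.9 kcal/mol in electronic energy above the complex of the two partners at ωB97M-V/def2-TZVP//B3LYP-D3(BJ)/def2-SVP in the gas phase. As to the height, the blind forecast of 30.0 kcal/mol for the barrier in electronic energy above the complex of the two partners at B3LYP-D3(BJ)/def2-SVP in the gas phase came out 13.4 kcal/mol too low.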